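The question is how high the barrier of the step `[CH:8]#[N+:6][S-:3].Cc1ccc(C[C:5]#[CH:4])cc1>>Cc1ccc(C[c:5]2[cH:8][n:6][s:3][cH:4]2)cc1` stands, how long the forming bonds are at the transition state, and what that transition state looks like.

On seeing the structures, the forecaster thought that the carbon, nitrogen and sulfur chain would add across the triple bond of the terminal alkyne and close a five-membered ring. As drawn, from left to right, this step is a 1,3-dipolar cycloaddition of a nitrile sulfide to an alkyne. Partner A is `[CH:8]#[N+:6][S-:3]`, which bears S3, N6 and C8, and partner B is `[CH:4]#[C:5]Cc1ccc(C)cc1`, which bears C4 and C5.

The drawing can be read atom by atom. C8 carries a hydrogen and is triply bonded to N6, which has a formal positive charge. S3 stands at the other end of the chain and has a formal negative charge. In partner B, C4 is the terminal alkyne carbon with its hydrogen, and C5 carries the methylene link to the methylphenyl ring. Two bonds form, C8-C5 and S3-C4. The drawn product has a ring of S3, N6, C8, C5 and C4, with the methylene link still on C5 and hydrogens still on C8 and C4.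

The forecaster expected the stabilisation of the product ring to make the reaction strongly downhill, and it reasoned that such a reaction should reach its transition state with the new bonds still long. The forecaster reasoned that a carbon-sulfur bond would form over a longer distance than a carbon-carbon bond. It expected C8-C5 to be the shorter of the two forming bonds at the transition state, with S3-C4 appreciably longer. The forecaster pictured partner A as an unstable, high-energy species with a small frontier gap toward the alkyne. It expected a slight penalty from the terminal alkyne as a poor acceptor. From these two points the forecaster inferred a value for the barrier above the encounter complex. The forecaster judged the transition state to be early on the strength of the large energy release and the long forming bonds.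

Now the calculation takes up these points one by one, energies leading. Unless something else is named, an energy here is an electronic energy at ωB97M-V/def2-TZVP on geometries from B3LYP-D3(BJ)/def2-SVP in the gas phase and a barrier is counted from the complex of the two partners. For the climb out of the complex, the calculation finds a barrier that comes to 17.6 kcal/mol in electronic energy above the complex of the two partners at ωB97M-V/def2-TZVP//B3LYP-D3(BJ)/def2-SVP in the gas phase. The blind forecast of 13.0 kcal/mol for the barrier in electronic energy above the complex of the two partners at ωB97M-V/def2-TZVP//B3LYP-D3(BJ)/def2-SVP in the gas phase turned out 4.6 kcal/mol too low. The step as a whole carries a -81.5 kcal/mol reaction energy in electronic energy between the minima at the two ends of the path at ωB97M-V/def2-TZVP//B3LYP-D3(BJ)/def2-SVP in the gas phase. The path has a single stage.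

The next matter is the geometry of the saddle point, taken at the carbon end of the chain. The optimised structure has C8-C5 measuring 2.24 Å at the transition state. The forecast of 2.25 Å for C8-C5 turned out 0.01 Å too long, which counts as a hit. At the sulfur end of the chain, the same structure has S3-C4 measuring 2.84 Å. The forecast of 2.55 Å for S3-C4 turned out 0.29 Å too short. The finished ring, for comparison, has C8-C5 measuring 1.44 Å at the product end of the path and S3-C4 measuring 1.72 Å.

Distances alone leave open how much bonding exists at the saddle point, and here the electron count comes in. By bond order is meant the Wiberg bond order in the IAO basis, by charge the IAO charge, at B3LYP-D3(BJ)/def2-SVP. Between the partners, the computed structure has a C8-C5 bond order of 0.25 at the transition state and an S3-C4 bond order of 0.22. Within the partners, the multiple bonds stand at a C8-N6 bond order of 2.25 and a C5-C4 bond order of 2.61.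

The charges on the four atoms at the new contacts can be followed along the path. The sulfur end goes with -0.12 e on S3 at the reactant end of the path and 0.01 e on S3 at the transition state. Its alkyne partner has -0.22 e on C4 at the reactant end of the path and -0.21 e on C4 at the transition state. The carbon end of the chain has -0.04 e on C8 at the reactant end of the path and -0.05 e on C8 at the transition state. The substituted alkyne carbon has -0.04 e on C5 at the reactant end of the path and -0.06 e on C5 at the transition state.

What remains is the position of the transition state on the way to the product. C8-C5 has covered 20% of the way to its product bond order, and S3-C4 has covered 18% of the way to its product bond order. On average the two forming bonds stand at 19% of their change in bond order. C8-C5 and S3-C4 are about equally far along at the transition state. The blind forecast that the transition state would be early holds: this is an early transition state.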